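`Cl[C:3]([CH:10]=[C:6]=[O:8])=[O:7].C[Si](C)(C)[C:9]#[CH:1]>>C[Si](C)(C)[c:9]1[o:7][c:3](Cl)[cH:10][c:6](=[O:8])[cH:1]1`

`Cl[C:3]([CH:10]=[C:6]=[O:8])=[O:7].FC(F)(F)[C:9]#[CH:1]>>FC(F)(F)[c:9]1[o:7][c:3](Cl)[cH:10][c:6](=[O:8])[cH:1]1`

The two reactions drawn here belong to one class: read from left to right, each is a [4+2] cycloaddition of an alpha-oxoketene with an alkyne to a 4H-pyran-4-one.

Both the trimethylsilyl member and the trifluoromethyl member start from one alpha-oxoketene: a chain in which C3 carries the chlorine and the carbonyl oxygen O7 and is joined through C10, which bears a hydrogen, to the ketene carbon C6 with its oxygen O8. Each partner is a terminal alkyne, with hydrogen on C1 and its substituent on C9. In both reactions two bonds form, O7-C9 and C6-C1, and none breaks as drawn. Elsewhere in the drawing, C3-C10 rises to a double bond, O7-C3 and C10-C6 each drop to a single bond, and C9-C1 drops from a triple to a double bond. The one group that is changed is the substituent on C9: a trimethylsilyl group, bound through silicon, in the trimethylsilyl member, and a trifluoromethyl group, bound through carbon, in the trifluoromethyl member. It stands directly on an atom that gains a bond, the new bond being O7-C9. Each product is a six-membered ring with one oxygen in it. That ring runs O7, C3, C10, C6, C1, C9, with chlorine on C3, O8 as the carbonyl oxygen on C6 and the varied group on C9.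

Each structure is optimised at B3LYP-D3(BJ)/def2-SVP, and the harmonic frequencies are computed on it at the same level; both members' barriers are counted from the separated molecules; the numbers compared are barriers at B3LYP-D3(BJ)/def2-SVP in the gas phase; a gap is called only where it is larger than 1.0 kcal/mol; the free energies are for 298.15 K, each molecule taken as an ideal gas at 1 atm; at the saddle point the two molecules move as one: of two molecules' translation and rotation only one molecule's is left, and the free energy counts that loss where the electronic energy does not.

In electronic energy one finds a barrier of 11.7 kcal/mol for the trimethylsilyl member and of 18.9 kcal/mol for the trifluoromethyl member; between the two lies a gap of 7.2 kcal/mol, the trimethylsilyl member being the lower.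

In free energy, the trimethylsilyl member has a barrier of 24.4 kcal/mol and the trifluoromethyl member one of 31.6 kcal/mol: the trimethylsilyl member has the lower one, by 7.2 kcal/mol.

The barriers move by +12.7 kcal/mol for the trimethylsilyl member and by +12.7 kcal/mol for the trifluoromethyl member between electronic energy and free energy; the gap, the trifluoromethyl member's barrier less the trimethylsilyl member's, stays at +7.2 kcal/mol: no move, to the tenth.

Among 299 counted pairs that 216 reactions of the class form, the median size of a barrier's move is 12.7 kcal/mol, that of a gap's move 0.5 kcal/mol; 0.8 kcal/mol or less holds for eight of ten gaps; where the gap is called in electronic energy, in 196 pairs, the order holds in free energy in 170, turns in none and is too close to call in 26; this pair is one of those counted.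

Where a further pair of the class comes in, what the gap is in electronic energy serves as the estimate in free energy, and 0.8 kcal/mol is what eight of ten keep within; the barriers themselves move at least twice as far: 12.7 kcal/mol in the median against 0.5 kcal/mol; these numbers leave aside how near the harmonic treatment comes to the truth.

Worked on this pair: a move of 0.0 kcal/mol, within the 0.8 kcal/mol that eight of ten keep; the order of the two holds, with the trimethylsilyl member the lower in electronic energy as in free energy.

How often such an estimate holds was counted on some computed cases of the class; for further cases it may hold less often.

With the geometries unchanged, a better level, ωB97M-V/def2-TZVP, gives electronic barriers of 20.4 kcal/mol for the trimethylsilyl member and 26.4 kcal/mol for the trifluoromethyl member.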